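Reading the drawing: `CCC[C:5]1=[CH:9][CH2:7][C:6](=[O:4])[CH2:3]1>>CCC[C:5]([CH:9]=[CH2:7])=[CH2:3].[C-:6]#[O+:4]`. The ring as drawn has five atoms, and going round it they are C6, C3, C5, C9 and C7. C6 is the carbonyl carbon: it carries O4 and no hydrogen. Its two ring neighbours, C3 and C7, are both methylene carbons. C5 and C9 are the two alkene carbons. The propyl group stands on C5, and C9 carries one hydrogen. So C6 is two bonds away from each alkene carbon, with one methylene on either side as the link. The propyl chain is what tells the two sides of the ring apart: C3 is attached to the carbon bearing the chain, C7 to the carbon bearing the hydrogen. No bond of the chain itself changes.

Now the bookkeeping, going across the arrow. C6 and O4 have to leave the ring as one unit, so C7-C6 breaks and C3-C6 breaks. Those are the two bonds lost, and no new bond forms between atoms that were unconnected in the reactant. Each methylene carbon then needs a new partner inside the remaining chain of four carbons. C5-C3 rises to a double bond and C7-C9 rises to a double bond. C9-C5, the double bond of the ring, drops to a single bond. C6-O4 rises to a triple bond. Every bond of the ring changes, and so does the carbonyl bond. One molecule goes in and two come out. The small one is carbon monoxide, `[C-]#[O+]`. The other is the open diene `[CH2:7]=[CH:9][C:5](=[CH2:3])CCC`, with the propyl group on C5, one of its two inner carbons.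

Energies are electronic, at B3LYP-D3(BJ)/def2-SVP; the barrier is counted from the minimum at the reactant end of the path; each number in a solvent rests on single points at the gas-phase geometries and is set against the gas phase; 0.5 kcal/mol or less counts as about the same. In the calculation, the step from the ring to the diene and carbon monoxide has a barrier of 53.9 kcal/mol in the gas phase. The conductor-like model raises the barrier by 2.3 kcal/mol in acetonitrile and raises it by 1.3 kcal/mol in toluene. SMD raises the barrier by 4.1 kcal/mol in acetonitrile and raises it by 3.3 kcal/mol in toluene. The two continuum models part most for toluene: SMD gives a barrier 2.0 kcal/mol higher than the conductor-like model. By charge is meant the IAO charge. The labelled atoms are the five ring carbons C3, C5, C6, C7 and C9 and the carbonyl oxygen O4, and at them C7-C6 and C3-C6 break, C7-C9 and C5-C3 rise to double bonds, C6-O4 rises to a triple bond and C9-C5 drops to a single bond. Signs aside, the labelled atoms bear 0.39 e less charge at the transition state than at the reactant end of the path. In every 100 steps computed alike whose labelled atoms bear over 0.10 e less charge, signs aside, at the transition state, acetonitrile in the conductor-like model lowers the barrier in 31, raises it in 31 and leaves it about the same in 38: this step belongs to the 31 with the higher barrier; in SMD acetonitrile raises this step's barrier.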